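`[H]/N=[C:8](/N)[C:5](=C)[C:3](O)=[O:7]`

C8-O7 has to form. C8-C5 has to break. You read both off this reaction: `[H]/N=[C:8](/N)[C:5](=C)[C:3](O)=[O:7]>>[H]/N=[C:8](/N)[O:7][C:3](O)=[C:5]=C`. The steps of its class are taken from two public data sets and computed anew: those in which the same pattern of bonds between the same elements forms, breaks and changes in order.

What is the reactant? It is an acrylic acid with an amidine group on its alpha carbon. Go through it by label. C5 carries three neighbours: a methylene end through a double bond, the amidine carbon C8 through a single bond, and the acid carbon C3 through a single bond. C3 bears a hydroxyl group and is doubly bonded to O7, the carbonyl oxygen. C8 bears an amino group and an imine nitrogen with its one hydrogen, and its third neighbour is C5.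

Which atoms take part? Four of them: C8, C5, C3 and O7. The hydroxyl group, the amino group, the imine nitrogen and the methylene end are attached to these atoms, and none of their own bonds stands among those that change.

What happens to C8? C8-C5 breaks and C8-O7 forms: the amidine carbon parts from C5 and is bound to the carbonyl oxygen. In the same step, C3-O7 drops to a single bond and C3-C5 rises to a double bond. At the saddle point the reacting atoms form a ring of four atoms, with C8-C5, C3-C5, C3-O7 and C8-O7 as its sides.

And what is new in the product? It is an allene: C5 now stands between two double bonds, one to the methylene carbon and one to C3. C3 bears the hydroxyl group and O7, and O7 links C3 to C8, which keeps its amino group and its imine nitrogen. Neither molecule as drawn holds a ring.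

Gas phase, electronic energies, barriers from the minimum at the reactant end of the path; the geometries come from B3LYP-D3(BJ)/def2-SVP. The barrier of this step: 86.0 kcal/mol at B3LYP/def2-SVP; 86.5 kcal/mol at B3LYP-D3(BJ)/def2-SVP; the move, +0.5 kcal/mol. Its class, 241 steps computed alike, has a median of +0.3 kcal/mol for that change, with eight of ten from -0.4 kcal/mol to +0.7 kcal/mol: this step lies inside that span. A small median move, +0.3 kcal/mol: what counts on a next step of this class computed alike is the allowance, 0.7 kcal/mol around the barrier at B3LYP/def2-SVP with the median added: it held in eight of ten or more of these steps. For this step too the sum came within the allowance: 86.3 kcal/mol, 0.2 kcal/mol from its barrier at B3LYP-D3(BJ)/def2-SVP; without the median added the miss is 0.5 kcal/mol; this step is one of the 241 steps counted.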